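`COC[C@@H:1](C)[CH2:7][O:6][CH:2]=[O:5]>>COC[C:1](C)=[CH2:7].[O:6]=[CH:2][OH:5]`

`C[C@@H:1](c1ccc(F)cc1)[CH2:7][O:6][CH:2]=[O:5]>>C[C:1](c1ccc(F)cc1)=[CH2:7].[O:6]=[CH:2][OH:5]`

The pair shown is made of two reactions of a single class: each time, from left to right as drawn, an ester pyrolysis (syn elimination of an acid from a carboxylic or carbonic ester).

The single change between the two structures is the group on C1: a methoxymethyl group in the methoxymethyl member, a 4-fluorophenyl group in the 4-fluorophenyl member. The left-hand side of each reaction holds one molecule, an ester. In it, C1 bears H1 and is bonded to the methylene carbon C7; C7 is joined through O6 to the carbon C2, and O5 is the carbonyl oxygen on C2. The right-hand side holds two molecules: an alkene, whose double bond joins C1 and C7, and the acid, in which C2 carries O6 and O5. Between the two sides, the same bonds change in both reactions. H1-O5 forms, while H1-C1 and C7-O6 break. C1-C7 rises to a double bond, O6-C2 rises to a double bond, and C2-O5 drops to a single bond. The changed group stands directly on C1, an atom whose bonds change, on both sides of the reaction: in the ester on the carbon that carries H1, in the alkene on one end of the double bond. The methoxymethyl group is attached there through its methylene carbon, the 4-fluorophenyl group through a ring carbon.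

For both members the reaction energy is taken between the separate, relaxed molecules of the two sides, right-hand side less left-hand side; what is compared throughout is the electronic reaction energy at B3LYP-D3(BJ)/def2-SVP; a difference of 1.0 kcal/mol or less is too close to call; above that, the lower reaction energy is the more negative or less positive one; structures are not part of the comparison: reactants and products are the gas-phase ones in both media.

In the gas phase the reaction energy of the methoxymethyl member is 19.9 kcal/mol and that of the 4-fluorophenyl member 16.5 kcal/mol; the difference comes to 3.4 kcal/mol, and the lower value belongs to the 4-fluorophenyl member.

For the reaction energy in a conductor-like polarizable continuum model of acetonitrile the calculation returns 16.6 kcal/mol for the methoxymethyl member and 13.9 kcal/mol for the 4-fluorophenyl member; the 4-fluorophenyl member's reaction energy is the lower of the two, by 2.7 kcal/mol.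

The difference, the 4-fluorophenyl member's reaction energy less the methoxymethyl member's, is what a formal exchange would cost or give: the 4-fluorophenyl member's reaction forwards together with the methoxymethyl member's backwards.

The step from the gas phase to the conductor-like model of acetonitrile changes the reaction energy of the methoxymethyl member by -3.3 kcal/mol and that of the 4-fluorophenyl member by -2.6 kcal/mol; with its sign, the difference is -3.4 kcal/mol before and -2.7 kcal/mol after the change, 0.7 kcal/mol apart.

For 204 counted pairs from 220 reactions of the class, signs aside, the median is 2.9 kcal/mol for a reaction energy's shift and 0.4 kcal/mol for a difference's change, and 0.7 kcal/mol bounds the change in eight pairs out of ten; a lower member can be named in the gas phase in 128 pairs: in the conductor-like model of acetonitrile the same member is lower in 115, the other in none, and the call is too close in 13; this pair was itself counted for the class.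

Looking ahead to the next pair of this class, take the difference in the conductor-like model of acetonitrile to be its value in the gas phase: within 0.7 kcal/mol of that value eight times out of ten; the lower member stays the lower in 115 of 128 pairs that can be ranked; a difference changes by 0.4 kcal/mol in the median, a reaction energy on its own shifts by 2.9 kcal/mol: at least twice as much; the 0.7 kcal/mol reflects how the differences scatter, not how accurate the continuum model is.

Carried over unchanged, this pair's difference would be off by 0.7 kcal/mol, within the 0.7 kcal/mol allowed; the 4-fluorophenyl member stays the lower member, in the gas phase and in the conductor-like model of acetonitrile.

How often such an estimate holds was counted on some computed cases of the class; for further cases it may hold less often.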